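In `C[Se@@:3](=[O:6])[C@H:8]1CCC[CH2:7]1` the selenium Se3 carries a methyl group, the oxygen O6 and the ring carbon C8 of a cyclopentane. Next to C8 in that ring stands C7, which holds the hydrogen H7. The products are `C[Se:3][OH:6]` and `C1C[CH:8]=[CH:7]C1`.

Which bonds have to change to get there? H7-O6 forms, H7-C7 breaks, C8-Se3 breaks, Se3-O6 drops to a single bond, and C7-C8 rises to a double bond. The atoms Se3, O6, H7, C7 and C8 lie one beside the next, so the reacting atoms close a ring of five at the transition state. All of this happens in the same step, with a single saddle point to talk about.

How high is that saddle point? The question needs a convention to be settled beforehand: the level is ωB97M-V/def2-TZVP//B3LYP-D3(BJ)/def2-SVP in the gas phase and the energies are given in electronic energy, unless something else is named; a barrier is counted from the reactant at its lowest located minimum. In that convention the calculation gives a 24.5 kcal/mol barrier in electronic energy above the reactant at its lowest located minimum at ωB97M-V/def2-TZVP//B3LYP-D3(BJ)/def2-SVP in the gas phase.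

What happens to this number once the vibrations of reactant and transition state are counted in at their ground levels? According to the calculation, going from electronic energy to electronic energy with zero-point energy lowers the barrier, counted from the reactant at its lowest located minimum, by 3.7 kcal/mol.

The next kind of energy is the enthalpy. The enthalpy of activation is the difference in heat content between the transition state and the reactant, thermal energy of motion included. For this elimination the calculation gives a 20.7 kcal/mol barrier in enthalpy above the reactant at its lowest located minimum at ωB97M-V/def2-TZVP//B3LYP-D3(BJ)/def2-SVP in the gas phase.

And the free energy? With all modes treated as harmonic the calculation arrives at a 21.0 kcal/mol barrier in free energy (harmonic, 1 atm) above the reactant at its lowest located minimum at ωB97M-V/def2-TZVP//B3LYP-D3(BJ)/def2-SVP in the gas phase.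

Does the treatment of the low modes matter here? With that treatment switched, the calculation gives a 20.8 kcal/mol barrier in free energy (low modes after Grimme, 1 atm) above the reactant at its lowest located minimum at ωB97M-V/def2-TZVP//B3LYP-D3(BJ)/def2-SVP in the gas phase.

One molecule goes in and one transition state stands above it. What does a change of standard state do to the harmonic value? The calculation gives a 21.0 kcal/mol barrier in free energy (harmonic, 1 M) above the reactant at its lowest located minimum at ωB97M-V/def2-TZVP//B3LYP-D3(BJ)/def2-SVP in the gas phase.

So far the level of theory has stayed where it was. What do other levels say of the same structure? The calculation finds that on this one geometry the barrier in electronic energy above the reactant at its lowest located minimum in the gas phase comes to 16.9 kcal/mol at B3LYP-D3(BJ)/def2-SVP, 23.6 kcal/mol at M06-2X/def2-TZVP, 25.2 kcal/mol at ωB97X-D/def2-TZVP and 24.5 kcal/mol at ωB97M-V/def2-TZVP.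

How do these stand against the geometry's own level? For one of the functionals, going from B3LYP-D3(BJ)/def2-SVP to M06-2X/def2-TZVP//B3LYP-D3(BJ)/def2-SVP, in electronic energy in the gas phase, raises the barrier by 6.7 kcal/mol. For another, going from B3LYP-D3(BJ)/def2-SVP to ωB97X-D/def2-TZVP//B3LYP-D3(BJ)/def2-SVP, in electronic energy in the gas phase, raises the barrier by 8.3 kcal/mol.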